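We put the labelled step on the board and read its bonds off the atoms: `C1C(=O)C(C)=C2C[C@@H](CC[C@@H]([C@@H]21)C)[C:8](=[CH2:7])C(NCc1cn([C@H]2C=CCCC2)nn1)=O.[CH2:3][N:6](C)C>>n1(nnc(CNC(=O)[C:8]([CH2:7][CH2:3][N:6](C)C)[C@@H]2CC[C@H](C)[C@@H]3CC(=O)C(=C3C2)C)c1)[C@H]1C=CCCC1`. One bond forms, C7-C3, and nothing breaks as drawn. C7-C8 falls to a single bond. In the reactants C3 is bonded to N6 and carries the unpaired electron, C7 is the methylene end of the alkene, and C8 bears the carbonyl group and a ring carbon. In the product C3 is bonded to both N6 and C7, and the unpaired electron stands on C8. In kind, the step is an attack of a carbon radical at the methylene carbon of an alkene that bears a carbonyl group.

So what do we mean by the barrier of this step? How high is the saddle point, in which kind of energy, and from which zero? We need a convention on the board. For what follows, barriers count from the separated molecules, as gas-phase electronic energy, except where stated. The energies and structures come from OrbMol v2, a neural network potential. Under that convention the computation shows a 2.1 kcal/mol barrier above the separated molecules, in electronic energy. The path began from one starting conformer.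

That is the bare electronic energy. What do we get when we turn to free energy? The treatment of low modes after Grimme gives each vibration an entropy between that of a harmonic oscillator and that of a free rotor, closer to the rotor the softer the vibration, while zero-point energy and enthalpy stay harmonic. Here the step has a 16.5 kcal/mol barrier above the separated molecules, in free energy (low modes treated after Grimme, 298 K, 1 atm). Set beside our opening number, free energy instead of electronic energy lifts the barrier measured from the separate molecules by 14.4 kcal/mol.

Now the zero. Which other zero does this step offer us? The calculation also gives a 7.9 kcal/mol barrier above the two partners' complex, in electronic energy. Put side by side, the electronic barrier is 5.8 kcal/mol higher from the complex of both partners than from the separated molecules. Next to it stands a 9.7 kcal/mol barrier above the complex of the two partners, in free energy.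

And what lies beyond the saddle point? The step has a -15.7 kcal/mol reaction energy from start to end of the path (from the complex, not from the separated molecules), in electronic energy. The potential mimics ωB97M-V with def2-TZVPD. A correction fitted to DFT on like steps raised the energy of the separated reactants by four tenths of a kcal/mol.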